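`N#CC[C@@H:9]1[CH2:10][C@H:7]2[CH:6]=[CH:8][C@@H:1]1[CH:11]=[CH:5]2>>N#CC[CH:9]=[CH2:10].[cH:7]1[cH:6][cH:8][cH:1][cH:11][cH:5]1`

`F[C@@H:9]1[CH2:10][C@H:7]2[CH:6]=[CH:8][C@@H:1]1[CH:11]=[CH:5]2>>F[CH:9]=[CH2:10].[cH:7]1[cH:6][cH:8][cH:1][cH:11][cH:5]1`

Read from left to right, both reactions drawn here are of one class: each is a retro-Diels-Alder loss of an alkene from a bicyclooctadiene to an arene.

The cyanomethyl member and the fluoro member share one skeleton and one set of bond changes. In each reactant the bridgehead carbons C1 and C7 are joined by three two-carbon bridges: C8 and C6, C11 and C5, C9 and C10. C6-C8 and C11-C5 are drawn as double bonds, C9-C10 as a single bond, and C10 is a methylene carbon. Two bonds break, C7-C10 and C1-C9, and no bond forms between atoms that are unconnected in the reactant. C9-C10 rises to a double bond. C7-C6, C7-C5, C8-C1 and C1-C11 gain double-bond character, and the atoms C1, C8, C6, C7, C5 and C11 end as benzene in both members. The one group that differs stands on C9, an atom that loses its bond to C1: the cyanomethyl member carries there a cyano group attached through a methylene carbon, the fluoro member a fluorine atom. C9 and C10 leave as the alkene, allyl cyanide from the cyanomethyl member and fluoroethene from the fluoro member.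

Electronic energy and the level B3LYP-D3(BJ)/def2-SVP apply to every barrier here; gaps of 1.0 kcal/mol or less are left uncalled; the energies in both media rest on the geometries optimised in the gas phase; the zero of both barriers is the reactant at its lowest located minimum.

In the gas phase one finds a barrier of 28.6 kcal/mol for the cyanomethyl member and of 31.6 kcal/mol for the fluoro member; the gap is 3.0 kcal/mol, and the lower barrier is the cyanomethyl member's.

The cyanomethyl member's barrier stands at 28.6 kcal/mol and the fluoro member's at 31.6 kcal/mol in a conductor-like polarizable continuum model of toluene: the cyanomethyl member has the lower barrier, by 3.0 kcal/mol.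

Between the gas phase and the conductor-like model of toluene the two barriers move by 0.0 kcal/mol (the cyanomethyl member) and 0.0 kcal/mol (the fluoro member); the gap, the fluoro member's barrier less the cyanomethyl member's, stays at +3.0 kcal/mol: unchanged to the tenth.

For the 130 pairs counted in this class, which 110 reactions make up, barriers move by 0.3 kcal/mol in the median, gaps by 0.2 kcal/mol, each taken without its sign; in eight of ten pairs the gap moves by 0.5 kcal/mol at most; the order that is called in the gas phase, in 61 pairs, stands in the conductor-like model of toluene in 59, is turned round in none and is too close to call in 2; this pair is one of those counted.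

Turning to a further pair of the class, what the gap is in the gas phase serves as the estimate in the conductor-like model of toluene, and eight of ten stay within 0.5 kcal/mol of that; a barrier by itself moves by 0.3 kcal/mol in the median, more than a gap (0.2 kcal/mol) but less than twice as far; these numbers leave aside how near the continuum model comes to the truth.

The gap of this pair moves by 0.0 kcal/mol, which lies within the 0.5 kcal/mol that covers eight cases of ten; the pair's order holds: the cyanomethyl member has the lower barrier in the gas phase and in the conductor-like model of toluene.

How often such an estimate holds was counted on some computed cases of the class; for further cases it may hold less often.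

The gas-phase barriers are better taken from ωB97M-V/def2-TZVP, which on the same geometries gives 35.6 kcal/mol for the cyanomethyl member and 39.0 kcal/mol for the fluoro member.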